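`C=CC[N:3]=[N+:7]=[N-:5].FC[C:2]#[CH:4]>>C=CC[n:3]1[n:7][n:5][cH:4][c:2]1CF`

`C=C[N:3]=[N+:7]=[N-:5].FC[C:2]#[CH:4]>>C=C[n:3]1[n:7][n:5][cH:4][c:2]1CF`

One class holds both reactions shown: taken from left to right as drawn, either one is a 1,3-dipolar cycloaddition of an azide to an alkyne.

The allyl member and the vinyl member share one alkyne on the left-hand side, with the fluoromethyl group on C2 and a hydrogen on C4 of its triple bond. Beside it stands an azide, a chain N3, N7, N5 with a formal positive charge on N7 and a formal negative charge on N5. The right-hand side of each reaction is one molecule, a neutral triazole ring of five atoms: N3, N7, N5, C4 and C2. Two bonds are new there, N3-C2 and N5-C4, and they close the ring. No atom pair bonded on the left-hand side comes apart. Gone are the triple bond C2-C4 and the two formal charges; C2 and C4 stay bonded inside the ring, and N7-N5 is a ring bond as well. The one changed group is the substituent on N3, an atom whose bonds change. In the allyl member it is the allyl group, with a methylene carbon on N3 and the carbon-carbon double bond beyond it. In the vinyl member it is the vinyl group, with a carbon of its double bond directly on N3. On the right-hand side each group stands on ring atom N3, next to C2.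

A difference of 1.0 kcal/mol or less is too close to call; above that, the lower reaction energy is the more negative or less positive one; only the level changes; the reaction energies stay electronic and in the gas phase; reactants and products keep the structures optimised at B3LYP-D3(BJ)/def2-SVP, at whichever level their energy is computed; both reaction energies are defined alike: the difference between the separate, relaxed molecules of the two sides, with the left-hand side subtracted. Taken at B3LYP-D3(BJ)/def2-SVP, the reaction energy is -78.8 kcal/mol in the allyl member's case and -74.4 kcal/mol in the vinyl member's: the allyl member is lower in reaction energy by 4.4 kcal/mol. At ωB97M-V/def2-TZVP the allyl member shows a reaction energy of -77.3 kcal/mol, the vinyl member one of -73.4 kcal/mol: a difference of 3.9 kcal/mol, and the allyl member lies lower. The difference, the vinyl member's reaction energy less the allyl member's, is what a formal exchange would cost or give: the vinyl member's reaction forwards together with the allyl member's backwards. Putting ωB97M-V/def2-TZVP in place of B3LYP-D3(BJ)/def2-SVP shifts the allyl member's reaction energy by +1.5 kcal/mol and the vinyl member's by +1.0 kcal/mol; the difference was +4.4 kcal/mol and becomes +3.9 kcal/mol: a change of 0.5 kcal/mol. From 327 reactions of this class 420 pairs were formed and counted: one reaction energy shifts by 0.6 kcal/mol and a pair's difference by 0.4 kcal/mol (median sizes); in eight pairs out of ten the difference changes by 0.8 kcal/mol at most; for the 264 pairs that can be ranked at B3LYP-D3(BJ)/def2-SVP, the ranking at ωB97M-V/def2-TZVP is the same in 237, reversed in none and too close to call in 27; this pair was itself counted. If a further pair from the class is to be judged, the difference at ωB97M-V/def2-TZVP can be put equal to the one at B3LYP-D3(BJ)/def2-SVP, a rule that is off by 0.8 kcal/mol or less eight times out of ten; in 237 of the 264 ranked pairs the lower member stays the same; single reaction energies are shifted more, but less than twice as much: 0.6 kcal/mol against 0.4 kcal/mol in the median; the 0.8 kcal/mol reflects how the differences scatter, not how accurate either level is. In this pair the difference changes by 0.5 kcal/mol, within the rule's 0.8 kcal/mol; the allyl member stays the lower member, at B3LYP-D3(BJ)/def2-SVP and at ωB97M-V/def2-TZVP.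

How often such an estimate holds was counted on some computed cases of the class; for further cases it may hold less often.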